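What can be read off the drawings before any number is asked for? The dipole `[CH:7]#[N+:2][O-:1]` is three atoms in a row: C7 carries only a hydrogen, N2 sits in the middle with a formal positive charge, and O1 ends the chain with a formal negative charge. The alkene `CC(C)(C)/[CH:8]=[CH:9]/[N+](=O)[O-]` has a tert-butyl group on C8 and a nitro group on C9.

Where is the fork? The dipole can add in two orientations. On the nitro-bearing carbon at oxygen path, C7-C8 forms and O1-C9 forms, giving `CC(C)(C)[C@@H:8]1[CH:7]=[N:2][O:1][C@H:9]1[N+](=O)[O-]`. On the nitro-bearing carbon at carbon path, C7-C9 forms and O1-C8 forms, giving `CC(C)(C)[C@@H]1ON=C[C@H]1[N+](=O)[O-]`. Each product is a ring of five atoms as drawn.

What would one say from the structures alone? The forecaster reasoned that the oxygen end of the dipole would be its nucleophilic terminus and the carbon end its electrophilic one. It reasoned that the nitro group would pull electron density out of the alkene, so that the carbon one position away from it should be the electrophilic site. The forecaster argued that joining oxygen to that carbon would pair unlike ends, and that negative charge developing next to the nitro group would be stabilised by it. The forecaster thought that the space around the tert-butyl group would point weakly the same way. The forecaster expected that the nitro-bearing carbon at carbon path would have the lower barrier, by a distinct but limited gap.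

To test this an energy convention has to be fixed: the level is ωB97M-V/def2-TZVP//B3LYP-D3(BJ)/def2-SVP in the gas phase and the energies are given in electronic energy, unless something else is named; a barrier is counted from the separated molecules. On the order of the two barriers, the blind forecast that the nitro-bearing carbon at carbon path would have the lower barrier holds: the barrier in electronic energy above the separated molecules at ωB97M-V/def2-TZVP//B3LYP-D3(BJ)/def2-SVP in the gas phase on the nitro-bearing carbon at oxygen path, 15.0 kcal/mol, is higher than that on the nitro-bearing carbon at carbon path, 12.9 kcal/mol. The blind forecast of 3.5 kcal/mol for the gap by which the nitro-bearing carbon at carbon path would lie below the other, both barriers taken in electronic energy above the separated molecules at ωB97M-V/def2-TZVP//B3LYP-D3(BJ)/def2-SVP in the gas phase, came out 1.4 kcal/mol too large, which counts as a hit.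

How wide is the separation itself? In the calculation, the barrier in electronic energy above the separated molecules at ωB97M-V/def2-TZVP//B3LYP-D3(BJ)/def2-SVP in the gas phase of the nitro-bearing carbon at carbon path lies 2.1 kcal/mol below that of the nitro-bearing carbon at oxygen path. As for the verdict, the nitro-bearing carbon at carbon path is favoured over the nitro-bearing carbon at oxygen path, of the paths computed.

Does the product side separate the paths? Computed for both, the reaction energy in electronic energy between the separate, relaxed molecules of the two sides at ωB97M-V/def2-TZVP//B3LYP-D3(BJ)/def2-SVP in the gas phase on the nitro-bearing carbon at oxygen path, -49.1 kcal/mol, and that on the nitro-bearing carbon at carbon path, -48.2 kcal/mol, are about the same.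

What then distinguishes the two saddle points? A definition has to come before the answer: by bond order is meant the Wiberg bond order in the IAO basis, by charge the IAO charge, at B3LYP-D3(BJ)/def2-SVP. Regarding position along the path, the transition state is early in both paths. What the two share is quickly stated: the two paths are about the same in the mean share of their change in bond order that the two forming bonds have made and the charge on C7, all at the transition state. How evenly do the changing bonds move? Here the synchronicity at the transition state of the nitro-bearing carbon at carbon path, 0.94, is larger than that at the transition state of the nitro-bearing carbon at oxygen path, 0.73. For the two new bonds of one path, C7-C9 and O1-C8 are about equally far along at the transition state of the nitro-bearing carbon at carbon path. What does the oxygen terminus carry? In the optimised structures the charge on O1 at the transition state of the nitro-bearing carbon at oxygen path, -0.27 e, is more positive than that at the transition state of the nitro-bearing carbon at carbon path, -0.31 e.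

Does the order depend on the level used for the energies? At the geometry's own level, the barrier in electronic energy above the separated molecules at B3LYP-D3(BJ)/def2-SVP in the gas phase on the nitro-bearing carbon at oxygen path, 10.3 kcal/mol, is higher than that on the nitro-bearing carbon at carbon path, 8.6 kcal/mol.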